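Student: When someone quotes the barrier for this cycloaddition, which number do they mean?

Tutor: Look at the structures before any number. The diazo compound `CC(C)(C)OC(=O)[CH:1]=[N+:8]=[N-:7]` carries a tert-butyl ester group on C1, and C1 is joined to N8, which is joined to the terminal N7. The alkyne `Cl[C:9]#[CH:5]` has a chlorine on C9 and a hydrogen on C5. C1-C9 forms and N7-C5 forms, so a ring closes, and the product is `CC(C)(C)OC(=O)[C@H:1]1[N:8]=[N:7][CH:5]=[C:9]1Cl`. In it C1 still bears the ester group and C9 still bears the chlorine.

From the structures alone, the forecaster reasoned that the ester group pulls electron density out of the dipole and makes it sluggish. It reasoned that the chlorine polarises the alkyne and that C9 should therefore pair with the carbon end of the dipole. The forecaster thought the small alkyne would approach freely, but it expected the bending of both partners to cost some energy. For the reaction energy, the forecaster argued that consuming a triple bond to make two single bonds should release a great deal. It thought the lost conjugation between ester and dipole would trim that release.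

Now a convention is needed: energies are given in electronic energy at ωB97M-V/def2-TZVP//B3LYP-D3(BJ)/def2-SVP in the gas phase, unless something else is named, and a barrier is counted from the separated molecules. For the saddle point the calculation finds a 19.3 kcal/mol barrier in electronic energy above the separated molecules at ωB97M-V/def2-TZVP//B3LYP-D3(BJ)/def2-SVP in the gas phase. On that height, the blind forecast of 15.0 kcal/mol for the barrier in electronic energy above the separated molecules at ωB97M-V/def2-TZVP//B3LYP-D3(BJ)/def2-SVP in the gas phase was 4.3 kcal/mol too low. The product side comes out with a -53.0 kcal/mol reaction energy in electronic energy between the separate, relaxed molecules of the two sides at ωB97M-V/def2-TZVP//B3LYP-D3(BJ)/def2-SVP in the gas phase. The blind forecast of -45.0 kcal/mol for the reaction energy in electronic energy between the separate, relaxed molecules of the two sides at ωB97M-V/def2-TZVP//B3LYP-D3(BJ)/def2-SVP in the gas phase was 8.0 kcal/mol too high.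

The starting point of the count comes next. The two partners can form a complex, and the same saddle point then has a 23.3 kcal/mol barrier in electronic energy above the complex of the two partners at ωB97M-V/def2-TZVP//B3LYP-D3(BJ)/def2-SVP in the gas phase. With the geometry's own method, counted from the complex of the two partners the barrier in electronic energy at B3LYP-D3(BJ)/def2-SVP in the gas phase is 5.8 kcal/mol higher than counted from the separated molecules. Keep basis-set superposition in mind: with a double-zeta basis, partners that sit close use each other's basis functions, so the complex and the saddle point both come out a few kcal/mol too low relative to the separated molecules.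

Then the level of theory, with the geometries kept as they are: the barrier in electronic energy above the separated molecules in the gas phase, always with the saddle point and the minima on both sides as optimised at B3LYP-D3(BJ)/def2-SVP, comes to 15.2 kcal/mol at B3LYP-D3(BJ)/def2-SVP, 20.9 kcal/mol at B3LYP/6-31G(d), 17.3 kcal/mol at PBE0-D3(BJ)/def2-TZVP and 19.3 kcal/mol at ωB97M-V/def2-TZVP. Taking the shifts one at a time, set against B3LYP-D3(BJ)/def2-SVP, B3LYP/6-31G(d)//B3LYP-D3(BJ)/def2-SVP raises the barrier, counted from the separated molecules, by 5.7 kcal/mol, both in electronic energy in the gas phase. Likewise, set against B3LYP-D3(BJ)/def2-SVP, PBE0-D3(BJ)/def2-TZVP//B3LYP-D3(BJ)/def2-SVP raises the barrier, counted from the separated molecules, by 2.2 kcal/mol, both in electronic energy in the gas phase.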